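The ring in which the bonds change holds six atoms at the saddle point of `O=C[C:2]([CH:6]=[CH2:4])=[CH2:7].C[C:1](c1ccccc1)=[S:5]>>C[C@:1]1(c2ccccc2)[CH2:4][CH:6]=[C:2](C=O)[CH2:7][S:5]1`: C4, C6, C2, C7, S5 and C1. As drawn, from left to right, this step is a hetero-Diels-Alder reaction of a diene with a thiocarbonyl compound. Going round the drawing, C4-C1 forms, C7-S5 forms, C6-C2 rises to a double bond, C4-C6 drops to a single bond, C2-C7 drops to a single bond and C1-S5 drops to a single bond. The aldehyde group stays on C2, and the methyl and phenyl groups stay on C1. The transition state is exo, with the phenyl group as the reference.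

The saddle point and the minima on both sides were optimised at B3LYP-D3(BJ)/def2-SVP, and every other level here is a single point on those structures. A chemist planning this ring wants two numbers from the calculation. How high is the barrier, and how much energy comes out on the way to the product? And how far does each number differ from one level to the next?

Energies are given in electronic energy at B3LYP-D3(BJ)/def2-SVP in the gas phase and a barrier is counted from the separated molecules, unless something else is named. For the step as drawn, the calculation gives a 2.8 kcal/mol barrier above the separated molecules, in electronic energy at B3LYP-D3(BJ)/def2-SVP in the gas phase. Going all the way to `C[C@]1(c2ccccc2)CC=C(C=O)CS1`, there is a reaction energy that comes to -39.1 kcal/mol between the separate, relaxed molecules of the two sides, in electronic energy at B3LYP-D3(BJ)/def2-SVP in the gas phase.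

Now for the other functional in the set, PBE0-D3(BJ)/def2-TZVP. On the same geometries the calculation yields a 1.2 kcal/mol barrier above the separated molecules, in electronic energy at PBE0-D3(BJ)/def2-TZVP//B3LYP-D3(BJ)/def2-SVP in the gas phase. Across the whole step stands a reaction energy that comes to -45.4 kcal/mol between the separate, relaxed molecules of the two sides, in electronic energy at PBE0-D3(BJ)/def2-TZVP//B3LYP-D3(BJ)/def2-SVP in the gas phase. From B3LYP-D3(BJ)/def2-SVP to PBE0-D3(BJ)/def2-TZVP//B3LYP-D3(BJ)/def2-SVP the barrier, counted from the separated molecules, falls by 1.6 kcal/mol; both barriers are in electronic energy in the gas phase. What if the count starts once the two molecules have met? That start gives a 7.1 kcal/mol barrier above the complex of the two partners, in electronic energy at PBE0-D3(BJ)/def2-TZVP//B3LYP-D3(BJ)/def2-SVP in the gas phase.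

Three levels remain, taken one basis set after another. The first of them brings an 8.5 kcal/mol barrier above the separated molecules, in electronic energy at ωB97X-D/def2-SVP//B3LYP-D3(BJ)/def2-SVP in the gas phase. Alongside it stands a reaction energy that comes to -45.4 kcal/mol between the separate, relaxed molecules of the two sides, in electronic energy at ωB97X-D/def2-SVP//B3LYP-D3(BJ)/def2-SVP in the gas phase. From B3LYP-D3(BJ)/def2-SVP to ωB97X-D/def2-SVP//B3LYP-D3(BJ)/def2-SVP the barrier, counted from the separated molecules, rises by 5.7 kcal/mol; both barriers are in electronic energy in the gas phase. The second brings a 10.1 kcal/mol barrier above the separated molecules, in electronic energy at ωB97X-D/def2-TZVP//B3LYP-D3(BJ)/def2-SVP in the gas phase. Beside that barrier comes a reaction energy that comes to -41.3 kcal/mol between the separate, relaxed molecules of the two sides, in electronic energy at ωB97X-D/def2-TZVP//B3LYP-D3(BJ)/def2-SVP in the gas phase. From B3LYP-D3(BJ)/def2-SVP to ωB97X-D/def2-TZVP//B3LYP-D3(BJ)/def2-SVP the barrier, counted from the separated molecules, rises by 7.3 kcal/mol; both barriers are in electronic energy in the gas phase. The third brings a 9.9 kcal/mol barrier above the separated molecules, in electronic energy at ωB97X-D/6-311+G(d,p)//B3LYP-D3(BJ)/def2-SVP in the gas phase. With it goes a reaction energy that comes to -42.3 kcal/mol between the separate, relaxed molecules of the two sides, in electronic energy at ωB97X-D/6-311+G(d,p)//B3LYP-D3(BJ)/def2-SVP in the gas phase. From B3LYP-D3(BJ)/def2-SVP to ωB97X-D/6-311+G(d,p)//B3LYP-D3(BJ)/def2-SVP the barrier, counted from the separated molecules, rises by 7.1 kcal/mol; both barriers are in electronic energy in the gas phase.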